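Pair to keep straight. The tert-butyl member: `CC(C)(C)[c:7]1[n:5][s:4][c:6](=O)[o:2]1>>CC(C)(C)[C:7]#[N+:5][S-:4].O=[C:6]=[O:2]`. The 4-chlorophenyl member: `O=[c:6]1[o:2][c:7](-c2ccc(Cl)cc2)[n:5][s:4]1>>O=[C:6]=[O:2].Clc1ccc([C:7]#[N+:5][S-:4])cc1`. The two reactions shown share their class: either one, taken from left to right as drawn, is a loss of carbon dioxide from a 1,3,4-oxathiazol-2-one to a nitrile sulfide.

Both members have the same bond changes and the same kind of left-hand side: one molecule, built on a five-membered ring. Going round that ring: C7, N5, S4, C6, O2, back to C7, with a carbonyl oxygen on C6. Each right-hand side holds two molecules. One is carbon dioxide, made of C6, O2 and the carbonyl oxygen. The other is a nitrile sulfide, the open chain C7, N5, S4, with a formal positive charge on N5 and a formal negative charge on S4. Two bonds break: C7-O2 is lost, and S4-C6 breaks. C6-O2 rises to a double bond. C7-N5, a ring bond on the left, is drawn as a triple bond on the right. Now the one change of group, which stands on C7. The tert-butyl member has a quaternary carbon there, bearing three methyl groups. The 4-chlorophenyl member has a benzene ring there, joined through one ring carbon, with chlorine on the ring carbon opposite. In both members the group sits directly on C7, an atom whose bonds change: a ring atom on the left-hand side, the carbon end of the chain on the right.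

Neither the level nor the medium changes: each number is a reaction energy at B3LYP-D3(BJ)/def2-SVP in the gas phase; two reaction energies within 1.0 kcal/mol of each other are too close to call; otherwise the more negative one is named as the lower; the structures of reactants and products were optimised once, at B3LYP-D3(BJ)/def2-SVP, and their harmonic frequencies come from that level too; a reaction energy is, for both members, the difference between the separate, relaxed molecules of the two sides, left-hand side subtracted from right-hand side; in the zero-point-corrected energy each molecule's electronic energy is raised by the zero-point energy of its harmonic vibrations. Taken in electronic energy, the reaction energy is 16.2 kcal/mol in the tert-butyl member's case and 14.8 kcal/mol in the 4-chlorophenyl member's; the two differ by 1.4 kcal/mol, with the 4-chlorophenyl member the lower. In the zero-point-corrected energy the reaction energy of the tert-butyl member is 13.6 kcal/mol and that of the 4-chlorophenyl member 12.3 kcal/mol, so that the 4-chlorophenyl member lies 1.3 kcal/mol lower. Run the 4-chlorophenyl member's reaction forwards and the tert-butyl member's backwards, on paper: the energy of that exchange is the 4-chlorophenyl member's reaction energy less the tert-butyl member's. On going from electronic energy to the zero-point-corrected energy the reaction energy of the tert-butyl member shifts by -2.6 kcal/mol, the one of the 4-chlorophenyl member by -2.5 kcal/mol; that takes the difference from -1.4 kcal/mol to -1.3 kcal/mol: a change of 0.1 kcal/mol. For this class the count runs over 189 pairs, which draw on 157 reactions: by size, reaction energies shift by 2.5 kcal/mol in the median and differences change by 0.1 kcal/mol; eight in ten differences change by no more than 0.1 kcal/mol; a lower member can be named in electronic energy in 50 pairs: in the zero-point-corrected energy the same member is lower in 48, the other in none, and the call is too close in 2; this pair was itself counted. On a further pair from this class, the difference in electronic energy serves as the estimate in the zero-point-corrected energy, to within 0.1 kcal/mol eight times out of ten; in 48 of the 50 ranked pairs the lower member stays the same; the 0.1 kcal/mol of a difference compares with 2.5 kcal/mol for a reaction energy on its own: at least double; whether the harmonic treatment is right in itself, these counts do not say. For this pair the rule is off by 0.1 kcal/mol, a miss within the 0.1 kcal/mol that covers eight pairs in ten; the 4-chlorophenyl member stays the lower member, in electronic energy and in the zero-point-corrected energy.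

How often such an estimate holds was counted on some computed cases of the class; for further cases it may hold less often.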